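We have four bonds to talk through in `CO[C@@H:5]1[C:6](=O)[CH:2]=[C:1]1c1ccco1>>CO/[CH:5]=[C:1](/c1ccco1)[CH:2]=[C:6]=O`: C6-C5, C6-C2, C1-C5 and C2-C1. As drawn, one bond breaks and three change their order. C6-C5 breaks. C6-C2 rises to a double bond, and C1-C5 rises to a double bond as well. C2-C1 drops to a single bond.

Let us read the two ends of the arrow. The left side holds a four-membered carbon ring with a ketone in it. C5 carries the methoxy group and C1 carries the furan ring. On the right the ring is gone, and we can walk along an open chain: C5 is doubly bonded to C1, C1 is singly bonded to C2, and C2 is doubly bonded to C6, which keeps its oxygen. The methoxy group and the furan ring stay on their carbons.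

As drawn, from left to right, this step is an electrocyclic ring opening of a cyclobutenone to a vinylketene.

Now we turn to the energies. The saddle point and the minima on both sides were optimised at B3LYP-D3(BJ)/def2-SVP, and every other level here is a single point on those geometries. How high is the barrier for this step? How much does that number differ from level to level? And what separates the two sides of the arrow? Before we write an energy down, we fix the convention: unless something else is named, an energy here is an electronic energy at B3LYP-D3(BJ)/def2-SVP in the gas phase, and a barrier is counted from the reactant at its lowest located minimum.

We begin with the shifts. Set against B3LYP-D3(BJ)/def2-SVP, B3LYP/6-31G(d)//B3LYP-D3(BJ)/def2-SVP raises the barrier, counted from the reactant at its lowest located minimum, by 1.5 kcal/mol, both in electronic energy in the gas phase. On the same structures, set against B3LYP-D3(BJ)/def2-SVP, ωB97M-V/def2-TZVP//B3LYP-D3(BJ)/def2-SVP raises the barrier, counted from the reactant at its lowest located minimum, by 4.7 kcal/mol, both in electronic energy in the gas phase.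

Now we write down the barriers themselves, in that order of levels, behind the value from the geometry's own level. With the saddle point and the minima on both sides kept as optimised at B3LYP-D3(BJ)/def2-SVP, the barrier in electronic energy above the reactant at its lowest located minimum in the gas phase comes to 33.4 kcal/mol at B3LYP-D3(BJ)/def2-SVP, 34.9 kcal/mol at B3LYP/6-31G(d) and 38.1 kcal/mol at ωB97M-V/def2-TZVP.

That leaves the two ends of the arrow, the four-membered ring on the left and the open chain on the right. For this step the calculation gives a -4.2 kcal/mol reaction energy in electronic energy between the separate, relaxed molecules of the two sides at B3LYP-D3(BJ)/def2-SVP in the gas phase. Beside it on the board we write a -0.9 kcal/mol reaction energy in electronic energy between the separate, relaxed molecules of the two sides at B3LYP/6-31G(d)//B3LYP-D3(BJ)/def2-SVP in the gas phase. The third entry in the column is a -1.6 kcal/mol reaction energy in electronic energy between the separate, relaxed molecules of the two sides at ωB97M-V/def2-TZVP//B3LYP-D3(BJ)/def2-SVP in the gas phase.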